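The bonds that have to be made and broken are named by the labels of the reaction as drawn, `COC(=O)[C:7]1=[C:9](c2cccnc2)[C@@H:1]2O[C@H:6]1[CH:8]=[CH:2]2>>COC(=O)[C:7]#[C:9]c1cccnc1.o1[cH:1][cH:2][cH:8][cH:6]1`. As drawn, from left to right, this step is a retro-Diels-Alder loss of an alkyne from a 7-oxanorbornadiene to a furan. Two bonds break, C1-C9 and C6-C7, and no bond forms between atoms that stand apart in the reactant. The reactant, `COC(=O)[C:7]1=[C:9](c2cccnc2)[C@H:1]2[CH:2]=[CH:8][C@@H:6]1O2`, is a single bicyclic molecule built on a six-membered carbon ring, in which one oxygen atom bridges C1 and C6, each of which carries one hydrogen. C7 and C9, the other ends of the two breaking bonds, are joined by a double bond in the reactant. C7 carries a methyl ester group, attached through its carbonyl carbon. C9 carries a pyridine ring, attached through the ring carbon beta to the nitrogen. C2 and C8 each carry one hydrogen, and a double bond joins them. On the product side, C7-C9 rises to a triple bond in the alkyne `COC(=O)C#Cc1cccnc1`, with the ester group at one end and the pyridine ring at the other. The second product is furan, `[cH:8]1[cH:2][cH:1]o[cH:6]1`, a five-membered ring of four carbons and one oxygen. Within this ring, C1-C2 rises to a double bond, C8-C6 rises to a double bond, and C2-C8 drops to a single bond. The class is one in which one molecule becomes two; energies, geometries and harmonic frequencies alike come from B3LYP-D3(BJ)/def2-SVP, gas phase; the two reaction energies told here are taken between the separate, relaxed molecules of the two sides, as the product side's energy less the reactant side's. A correction of -3.3 kcal/mol leads from this step's reaction energy of 19.1 kcal/mol in electronic energy to 15.8 kcal/mol with zero-point energy. Zero-point energy is what vibrations hold even at absolute zero; one molecule ends as two, so some vibrations have turned into free motion, and the product side holds less zero-point energy. Over all 8,144 computed steps in which one molecule becomes two, whatever their class, none larger than 24 non-hydrogen atoms, around a median of -3.8 kcal/mol, four in five of the corrections lie from -5.0 kcal/mol to -2.4 kcal/mol; a step of an unknown class can go by this: take 3.8 kcal/mol off its electronic reaction energy, give or take 1.4 kcal/mol. In this class by itself 242 steps are counted: a median correction of -3.8 kcal/mol, with four in five from -4.4 kcal/mol to -3.0 kcal/mol; this step lies inside that range. The finer rule puts the reaction energy with zero-point energy of a further step of the class at its electronic reaction energy less 3.8 kcal/mol, margin 0.8 kcal/mol (how far that range reaches from its median); a margin here is on the correction alone, not on the reaction energy's own accuracy. On this step, by the count of molecules alone, 19.1 kcal/mol less 3.8 kcal/mol gives 15.3 kcal/mol, 0.5 kcal/mol from the computed 15.8 kcal/mol: inside the count's margin of 1.4 kcal/mol. With the class known, 19.1 kcal/mol less 3.8 kcal/mol comes to 15.3 kcal/mol, which leaves 0.5 kcal/mol to the computed 15.8 kcal/mol, inside the class's margin of 0.8 kcal/mol; the two estimates are equally close.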